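How far have the two new bonds come by the time this pair of molecules reaches its transition state, and what does the climb cost? Start with the reaction as drawn: `N#C[C:7]1=[CH:3][CH:5]=[CH:6]C1.COC[C:4](C)=[S:1]>>COC[C@@:4]1(C)[C@H:6]2C[C@:7](C#N)([CH:3]=[CH:5]2)[S:1]1`. As drawn, from left to right, this step is a hetero-Diels-Alder reaction of a diene with a thiocarbonyl compound. Partner A is `N#C[C:7]1=[CH:3][CH:5]=[CH:6]C1`, which bears C3, C5, C6 and C7, and partner B is `COC[C:4](C)=[S:1]`, which bears S1 and C4.

What do you see in the structures? Partner A is a five-membered ring: C7 carries the cyano group and is doubly bonded to C3, C5 is doubly bonded to C6, and a methylene group links C6 back to C7. In partner B, C4 carries a methyl group and a methoxymethyl group and is doubly bonded to S1.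

Which bonds have to change? Two bonds form, C6-C4 and C7-S1. C4-S1 drops to a single bond. C5-C3 rises to a double bond, while C6-C5 and C3-C7 drop to single bonds. The product is bicyclic: C6 and C7 are linked through the methylene group, through C5 and C3, and through C4 and S1.

Now go to the saddle point. Its reacting atoms form a six-membered ring, and its shape is exo, with methoxymethyl as the reference group. The optimised structure has a single imaginary frequency of 354i cm-1 and C6-C4 at 2.16 Å and C7-S1 at 2.56 Å at the transition state. Compare C6-C4 at 1.58 Å at the product end of the path and C7-S1 at 1.91 Å.

Which of the two new bonds has come further? Here by bond order is meant the Wiberg bond order in the IAO basis, by charge the IAO charge, at B3LYP-D3(BJ)/def2-SVP. C6-C4 has made 42% of its change in bond order at the transition state, and C7-S1 has made 33% of its change in bond order. The bond order of C7-S1 at the transition state, 0.30, is smaller than that of C6-C4, 0.40. And C4-S1, the old double bond? Its computed value is a C4-S1 bond order of 1.42 at the transition state. Where between reactant and product does this point lie? On average the two forming bonds stand at 38% of their change in bond order, and the transition state is early. Is there an intermediate on the way? Along the path the bonds change in one stage.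

Before any energy, you need one convention: unless the sentence names something else, read every energy as free energy (low modes after Grimme, 1 M) at ωB97X-D/def2-TZVP on geometries from B3LYP-D3(BJ)/def2-SVP in the gas phase and every barrier as measured from the separated molecules. Which frontier orbital pairing lies closer? The gap from the HOMO of partner B to the LUMO of partner A at B3LYP-D3(BJ)/def2-SVP, 3.9 eV, is smaller than the gap from the HOMO of partner A to the LUMO of partner B at B3LYP-D3(BJ)/def2-SVP, 4.8 eV.

What does it cost to bend each partner into shape? The electronic distortion energy of partner B at B3LYP-D3(BJ)/def2-SVP in the gas phase, 11.0 kcal/mol, is smaller than that of partner A, 13.8 kcal/mol. Against that stands an electronic interaction energy of -20.8 kcal/mol between the two distorted partners at the transition state at B3LYP-D3(BJ)/def2-SVP in the gas phase.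

So how high is the climb? In the calculation you meet a barrier of 28.1 kcal/mol at ωB97X-D/def2-TZVP//B3LYP-D3(BJ)/def2-SVP in the gas phase, in free energy (low modes after Grimme, 1 M), above the separated molecules. And where does the step end? It closes with a reaction energy of -4.1 kcal/mol at ωB97X-D/def2-TZVP//B3LYP-D3(BJ)/def2-SVP in the gas phase, in free energy (low modes after Grimme, 1 M), between the separate, relaxed molecules of the two sides.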